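Start with what sits around the reacting atoms in `C[BH-:5](C)[O+:8]=[CH:7]Cc1cccc(Cl)c1>>C[B:5](C)[O:8][CH2:7]Cc1cccc(Cl)c1`. As drawn, from left to right, this step is a hydride shift from boron to carbon in the Lewis adduct of a borane and a carbonyl compound. What do you find on the boron? B5 carries two methyl groups, H5 and O8, and it bears the formal negative charge. And on the other side of the adduct? O8 bears the formal positive charge and is double-bonded to C7. C7 holds one hydrogen of its own and a methylene group, and that methylene links it to a benzene ring with a chlorine atom meta to the chain. Which bonds change? B5-H5 breaks and H5-C7 forms: H5 passes from B5 to C7. C7-O8 drops to a single bond. What stands on the right, then? You have an alkoxyborane, and both formal charges are gone. B5 is three-coordinate, with its two methyl groups and O8. C7 now holds the former H5, its own hydrogen, the methylene group and O8. Every barrier here is an electronic energy at B3LYP-D3(BJ)/def2-SVP; no structure was relaxed in a solvent model: each such model acts on the gas-phase geometries as they are; as its zero a barrier has the reactant at its lowest located minimum. This step's barrier stands at 11.1 kcal/mol in the gas phase and at 13.7 kcal/mol in a conductor-like polarizable continuum model of acetonitrile: a change of +2.6 kcal/mol. In the class as counted, 257 steps, the same change of medium shifts the barrier by +2.8 kcal/mol in the median, and by +2.0 kcal/mol to +3.4 kcal/mol in eight of ten; this step belongs to those counted and lies within that span. Where a further step of this class comes in, to get the barrier in the conductor-like model of acetonitrile, add 2.8 kcal/mol to the one in the gas phase, the margin being 0.8 kcal/mol (so far does the span reach from its median); the margin takes up the spread of the shift: how near a continuum model comes to a real solvent is another matter. For the step at hand, 11.1 kcal/mol plus 2.8 kcal/mol gives 13.9 kcal/mol, beside 13.7 kcal/mol computed in the conductor-like model of acetonitrile; the gap, 0.2 kcal/mol, lies inside the margin; without the 2.8 kcal/mol of the rule the gap is 2.6 kcal/mol.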